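Bonds to track in `c1n[c:6](C2OCCO2)[n:4][n:7][cH:1]1.CO[C:3]#[CH:2]>>CO[c:3]1[c:6](C2OCCO2)nc[cH:1][cH:2]1.[N:4]#[N:7]`: C1-C2 and C6-C3 form, C1-N7 and N4-C6 break. The six-membered ring of `[cH:1]1cn[c:6](C2OCCO2)[n:4][n:7]1` holds three nitrogens, with N4 and N7 bonded to each other, and C6 carries the dioxolane ring. The alkyne `[CH:2]#[C:3]OC` has its methoxy group on C3, and C2 bears a hydrogen. In `CO[c:3]1[cH:2][cH:1]cn[c:6]1C1OCCO1`, C3 is bonded to C6, so the methoxy group and the dioxolane ring end up on neighbouring ring carbons, and N4 and N7 leave as `N#N`.

As drawn, from left to right, this step is a Diels-Alder reaction of a triazine or pyridazine with an alkyne in which dinitrogen leaves in the same kinetic step. From the saddle point the path followed at this level leads down to the aromatic ring and dinitrogen and passes the bicyclic adduct's geometry without stopping at a minimum.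

What do I need pinned down for this one saddle point? How high is it, and what number do I quote once the kind of energy, the level or the medium is swapped? Every value below belongs to the same structure, so each one gets noted with its full description.

Convention for these notes: unless something else is named, barriers are counted from the complex of the two partners and given in electronic energy, in the gas phase, at ωB97M-V/def2-TZVP//B3LYP-D3(BJ)/def2-SVP. The calculation gives a 30.0 kcal/mol barrier above the complex of the two partners, in electronic energy at ωB97M-V/def2-TZVP//B3LYP-D3(BJ)/def2-SVP in the gas phase.

Now the kind of energy, one step at a time. With zero-point energy, the saddle point carries a 29.8 kcal/mol barrier above the complex of the two partners, in electronic energy with zero-point energy at ωB97M-V/def2-TZVP//B3LYP-D3(BJ)/def2-SVP in the gas phase. Enthalpy gives it a 28.7 kcal/mol barrier above the complex of the two partners, in enthalpy at ωB97M-V/def2-TZVP//B3LYP-D3(BJ)/def2-SVP in the gas phase. The harmonic treatment brings a 32.7 kcal/mol barrier above the complex of the two partners, in free energy (harmonic, 1 atm) at ωB97M-V/def2-TZVP//B3LYP-D3(BJ)/def2-SVP in the gas phase, and the treatment of low modes brings a 31.4 kcal/mol barrier above the complex of the two partners, in free energy (low modes after Grimme, 1 atm) at ωB97M-V/def2-TZVP//B3LYP-D3(BJ)/def2-SVP in the gas phase. The standard state of a free energy for dissolved species is the reference concentration at which every species is taken to be present when that free energy is quoted. With the concentration as reference, the harmonic value is a 32.7 kcal/mol barrier above the complex of the two partners, in free energy (harmonic, 1 M) at ωB97M-V/def2-TZVP//B3LYP-D3(BJ)/def2-SVP in the gas phase, and the low-mode value is a 31.4 kcal/mol barrier above the complex of the two partners, in free energy (low modes after Grimme, 1 M) at ωB97M-V/def2-TZVP//B3LYP-D3(BJ)/def2-SVP in the gas phase.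

Next the geometries stay put and only the single-point method changes. One set of structures, the saddle point and the minima on both sides as optimised at B3LYP-D3(BJ)/def2-SVP, gives a barrier in electronic energy above the complex of the two partners in the gas phase of 26.7 kcal/mol at B3LYP-D3(BJ)/def2-SVP, 28.1 kcal/mol at B3LYP/6-31G(d), 29.3 kcal/mol at M06-2X/6-311+G(d,p), 29.9 kcal/mol at ωB97X-D/def2-SVP and 30.0 kcal/mol at ωB97M-V/def2-TZVP. Taking the methods one at a time, going from B3LYP-D3(BJ)/def2-SVP to B3LYP/6-31G(d)//B3LYP-D3(BJ)/def2-SVP, in electronic energy in the gas phase, raises the barrier, counted from the complex of the two partners, by 1.4 kcal/mol. Next, going from B3LYP-D3(BJ)/def2-SVP to M06-2X/6-311+G(d,p)//B3LYP-D3(BJ)/def2-SVP, in electronic energy in the gas phase, raises the barrier, counted from the complex of the two partners, by 2.6 kcal/mol. Then, going from B3LYP-D3(BJ)/def2-SVP to ωB97X-D/def2-SVP//B3LYP-D3(BJ)/def2-SVP, in electronic energy in the gas phase, raises the barrier, counted from the complex of the two partners, by 3.2 kcal/mol.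

Solvent comes at the end of the list, with four continuum treatments of the same saddle point. The barrier, counted from the complex of the two partners, falls by 1.3 kcal/mol on the way from the gas phase into a conductor-like polarizable continuum model of acetonitrile, at B3LYP-D3(BJ)/def2-SVP, in electronic energy. Next, the barrier, counted from the complex of the two partners, moves by 0.9 kcal/mol on the way from the gas phase into the SMD (solvation model based on density) continuum model of acetonitrile, at B3LYP-D3(BJ)/def2-SVP, in electronic energy: the two values count as about the same. Then, the barrier, counted from the complex of the two partners, moves by 0.6 kcal/mol on the way from the gas phase into a conductor-like polarizable continuum model of toluene, at B3LYP-D3(BJ)/def2-SVP, in electronic energy: the two values count as about the same. Finally, the barrier, counted from the complex of the two partners, moves by 0.1 kcal/mol on the way from the gas phase into the SMD (solvation model based on density) continuum model of toluene, at B3LYP-D3(BJ)/def2-SVP, in electronic energy: the two values count as about the same.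

Where does the step lead? The step has a -99.8 kcal/mol reaction energy between the minima at the two ends of the path, in electronic energy at B3LYP-D3(BJ)/def2-SVP in the gas phase. It also has a -102.9 kcal/mol reaction energy between the minima at the two ends of the path, in electronic energy at ωB97M-V/def2-TZVP//B3LYP-D3(BJ)/def2-SVP in the gas phase.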